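In `CC[C:8](/[CH:4]=[N:6]/C(C)(C)C)=[N+:1]=[N-:5]>>CC[c:8]1[cH:4][n:6](C(C)(C)C)[n:5][n:1]1` nothing is drawn as broken outright, and the one bond that has to be made is N6-N5. As drawn, from left to right, this step is a ring closure of an alpha-diazoimine to a 1,2,3-triazole.

The reactant `CC[C:8](/[CH:4]=[N:6]/C(C)(C)C)=[N+:1]=[N-:5]` holds all the reacting atoms in one open chain of five, running from N5 through N1, C8 and C4 to N6. At one end stands the diazo group, with N5 as its terminal nitrogen carrying the formal minus charge and N1 as its central nitrogen carrying the formal plus charge. N1 is double-bonded to C8, and C8 also bears an ethyl group. C8 is joined by a single bond to C4, which bears one hydrogen and is double-bonded to N6, the imine nitrogen with a tert-butyl group on it. N5 and N6, the two ends of the chain, are the atoms that have to meet. N6-C4 and N1-C8 drop to single bonds, and C4-C8 rises to a double bond. The product `CC[c:8]1[cH:4][n:6](C(C)(C)C)[n:5][n:1]1` has a new five-membered ring with three adjacent nitrogens, closed by N6-N5. N6 now bears C4, N5 and the tert-butyl group, and the formal charges are gone.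

Barriers from the reactant at its lowest located minimum, in electronic energy, in the gas phase, on geometries optimised at B3LYP-D3(BJ)/def2-SVP. This step's barrier reads 8.9 kcal/mol at B3LYP-D3(BJ)/def2-SVP and 9.7 kcal/mol at ωB97M-V/def2-TZVP, a move by +0.8 kcal/mol. Computed alike, 92 steps of its class show a median move of +2.0 kcal/mol; between +0.6 kcal/mol and +2.6 kcal/mol fall eight of ten moves: this step lies inside that span. Take what B3LYP-D3(BJ)/def2-SVP gives for the barrier of a next step computed alike, add the class's median, and the result estimates the ωB97M-V/def2-TZVP barrier within an allowance of 1.4 kcal/mol: for eight of ten or more of the counted steps the allowance was enough. Left as it stands, this step's 8.9 kcal/mol at B3LYP-D3(BJ)/def2-SVP lies 0.8 kcal/mol from its barrier at ωB97M-V/def2-TZVP; the class's median added gives a sum of 10.9 kcal/mol, 1.2 kcal/mol away: within the allowance; on this step the median added makes the miss larger, not smaller. This step is not among the 92 steps counted.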